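Question: in the step `COC[C@@H:6]1[CH:8]=[CH:1][CH2:5][O:4][C:9]1=O>>COC/[CH:6]=[CH:8]\[CH:1]=[CH2:5].O=[C:9]=[O:4]`, which bonds change, how high is the barrier, and what is to be allowed for on a next step of the same class?

Two bonds have to be broken, C6-C9 and C5-O4. Three bonds already present rise to a double bond, C6-C8, C1-C5 and O4-C9, and C8-C1 drops to a single bond. The step drawn here, read from left to right, is a retro-hetero-Diels-Alder loss of carbon dioxide from a 3,6-dihydro-2-pyranone to a diene.

The reactant `COC[C@@H:6]1[CH:8]=[CH:1][CH2:5][O:4][C:9]1=O` is a cyclic ester with a six-membered ring that runs C6, C8, C1, C5, O4, C9 and back to C6. C9 is the carbonyl carbon: it bears the exocyclic carbonyl oxygen and is joined to the ring oxygen O4 and to C6. O4 links C9 to the methylene carbon C5, which bears two hydrogens and is joined to C1. C1 and C8 each bear one hydrogen and are the two ends of the one ring double bond. C6 is the stereocentre: it bears one hydrogen and the methoxymethyl group, and it is joined to C8 and C9. The methoxymethyl group has none of the bonds that change.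

Breaking C6-C9 and C5-O4 divides the ring into two molecules. C9 departs with O4 and the carbonyl oxygen as carbon dioxide `O=[C:9]=[O:4]`, in which C9 carries two double bonds to oxygen. The four remaining ring carbons form the open chain `[CH2:5]=[CH:1]/[CH:8]=[CH:6]\COC`, with the double bonds C6-C8 and C1-C5 joined through the single bond C8-C1. C5 is now a methylene end. C6 bears its hydrogen and the methoxymethyl group, which stands cis to C1 across C6-C8 as drawn, and the stereocentre is gone.

Geometries from B3LYP-D3(BJ)/def2-SVP; on them electronic energies in the gas phase, barriers from the reactant at its lowest located minimum. The barrier of this step: 52.9 kcal/mol at M06-2X/def2-TZVP; 52.0 kcal/mol at ωB97M-V/def2-TZVP; the move, -0.9 kcal/mol. The class's own record, 476 steps computed alike: a median move of -1.4 kcal/mol, eight of ten from -1.8 kcal/mol to -0.9 kcal/mol: this step lies at the upper edge of that span. A next step of this class computed alike: its barrier at M06-2X/def2-TZVP plus the class's median, give or take 0.5 kcal/mol, is what to expect at ωB97M-V/def2-TZVP: it held in eight of ten or more of these steps. On this step itself 52.9 kcal/mol with the median added gives 51.5 kcal/mol, 0.5 kcal/mol from the 52.0 kcal/mol at ωB97M-V/def2-TZVP: within that allowance.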